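In the step `CC(C)/[CH:2]=[S+:7]/[O-:1].CS(=O)(=O)[C:4](C)=[CH2:3]>>CC(C)[C@H:2]1[S:7][O:1][CH2:3][C@:4]1(C)S(C)(=O)=O`, two bonds have to be made: C2-C4 and O1-C3 form. Nothing has to be broken outright. What gives way is multiple bonding: C2-S7 drops to a single bond, and C4-C3 drops to a single bond. S7-O1 is drawn as a single bond on both sides, with a formal positive charge on S7 and a formal negative charge on O1 at the left of the arrow and neither in the product.

Take the two partners in turn. The sulfine `CC(C)/[CH:2]=[S+:7]/[O-:1]` offers a chain of three atoms, C2, S7 and O1, with an isopropyl group and one hydrogen on C2. Its two ends, C2 and O1, take up the new bonds, and S7 in the middle keeps both its neighbours. The vinyl sulfone `[CH2:3]=[C:4](C)S(C)(=O)=O` offers two atoms, C3 and C4. C3 is a methylene end; C4 carries a methyl group and a methylsulfonyl group.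

Which end meets which? The drawing pairs C2 with C4 and O1 with C3, so the carbon bearing the isopropyl group becomes bonded to the carbon bearing the sulfonyl group, and the oxygen becomes bonded to the methylene end. At the saddle point the reacting atoms form a ring of five atoms, and the arrangement there is exo.

The product `CC(C)[C@H:2]1[S:7][O:1][CH2:3][C@:4]1(C)S(C)(=O)=O` is a saturated ring of five atoms, running S7, O1, C3, C4, C2 and back to S7. C4 now holds the methyl group, the sulfonyl group, C3 and C2; C2 keeps its isopropyl group and its hydrogen, and both carbons are stereocentres as drawn. The sulfur of the sulfonyl group stays outside the ring, and none of its bonds changes.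

How high is the barrier on the way to this ring?

Energies are electronic, at B3LYP-D3(BJ)/def2-SVP; the barrier is counted from the complex of the two partners; each number in a solvent rests on single points at the gas-phase geometries and is set against the gas phase; 0.5 kcal/mol or less counts as about the same. The calculation gives this step a barrier of 15.4 kcal/mol in the gas phase. With the conductor-like model, acetonitrile raises the barrier by 0.6 kcal/mol; toluene raises it by 0.4 kcal/mol: the second counts as about the same as in the gas phase. With SMD, acetonitrile raises the barrier by 0.2 kcal/mol; toluene raises it by 0.2 kcal/mol: both count as about the same as in the gas phase. The conductor-like model and SMD lie within 0.5 kcal/mol of each other in the barrier, for each solvent. By charge is meant the IAO charge. The labelled atoms are C2, S7 and O1 of the sulfine and C3 and C4 of the vinyl sulfone; at them C2-C4 and O1-C3 form, C2-S7 and C4-C3 each drop to a single bond, and S7-O1 is drawn single on both sides. The labelled atoms bear 0.47 e less charge, whatever its sign, at the transition state than at the reactant end of the path. In every 100 steps computed alike whose labelled atoms bear over 0.10 e less charge, signs aside, at the transition state, acetonitrile in the conductor-like model lowers the barrier in 30, raises it in 35 and leaves it about the same in 35: this step belongs to the 35 with the higher barrier; in SMD acetonitrile leaves this step's barrier about the same. A basis as small as def2-SVP describes oxidised sulfur poorly. This step's gas-phase barrier is better taken from ωB97M-V/def2-TZVP, which on the same geometries gives 23.4 kcal/mol.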